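Let us put the step on the board: `c12c(c(O)c(c(n2-c2ccccc2)=O)CC=C(C)C)ncc[n:6]1.[CH3:3][Br:9]>>[CH3:3][n+:6]1c2c(c(c(c(=O)n2-c2ccccc2)CC=C(C)C)O)ncc1.[Br-:9]`. The forecaster thought of one thing on seeing these structures: a neutral pair of molecules would turn into an ion pair. It reasoned that nothing around the pair would stabilise the growing charge separation. The forecaster expected a late and strongly polarised transition state.

What happens here is a substitution of halide by the ring nitrogen of a pyridine-type heteroarene. In the substrate N6 is a ring nitrogen with no substituent, and C3 is the carbon of the bromomethane. In the product N6 bears C3 and a formal positive charge, and Br9 stands apart as bromide. So N6-C3 forms and C3-Br9 breaks.

Now we go back to the forecaster, who had a barrier to estimate. The forecaster judged N6 a poor nucleophile. The forecaster reasoned that the second ring nitrogen would pull electron density from N6, and that the lactam carbonyl group would add to this. The forecaster expected the twisted phenyl group next to N6 to hinder the approach of the bromomethane. The large polarisable ring system should spread the positive charge. It reasoned that this spreading would lower the barrier compared with small amines. The forecaster concluded that the barrier would stand somewhat above that of a plain pyridine. The forecaster inferred from the lateness of the transition state a carbon-bromine bond stretched well beyond its normal length. It reasoned that the forming N6-C3 bond would stay clearly longer than in the product.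

We set those expectations aside and turn to the calculation. OrbMol v2 (a neural network potential) provided both geometries and energies. Barriers start from the isolated molecules, as gas-phase electronic energy, unless said otherwise. How high is the step? The calculation arrives at a barrier of 35.4 kcal/mol; the blind forecast of 28.0 kcal/mol for the barrier came out 7.4 kcal/mol too low. One starting conformer stands behind the barrier.

What do we see around the carbon under attack? At C3 the optimised structure has N6-C3-Br9 at 177° at the saddle point. We need one convention here: charges and Wiberg bond orders were taken from GFN2-xTB. In the two changing bonds we read an N6-C3 bond order of 0.51 at the saddle beside a C3-Br9 bond order of 0.40. Turning to the two partners, the substrate has given up charge at the transition state, and the bromomethane has taken up charge at the transition state.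

Now the lengths, one bond at a time. For the bond that forms, the product side gives an N6-C3 length of 1.48 Å at the end of the path. The saddle point has N6-C3 at 1.86 Å in the transition structure. The guess of 2.00 Å for N6-C3 came out 0.14 Å too long. For the bond that breaks, the reactant side gives C3-Br9 at 1.94 Å in the path's first minimum. The saddle point has a C3-Br9 length of 2.57 Å at the transition state; on this length, the forecast of 2.48 Å for C3-Br9 proved 0.09 Å too short. The potential imitates ωB97M-V with def2-TZVPD.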